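In `COc1ccc([C:4]2=[CH:3][CH:7]=[CH:2][CH2:9][S:8]2)cc1>>COc1ccc([C:4](/[CH:3]=[CH:7]\[CH:2]=[CH2:9])=[S:8])cc1`, which bonds have to be made and which broken, and what becomes of S8-C9?

As drawn, from left to right, this step is a six-electron ring opening of a 2H-thiopyran, in which the bond from sulfur to the saturated ring carbon breaks, to an open-chain thiocarbonyl compound with a cis middle double bond.

S8-C9 is the one bond that breaks, and no two atoms that stood apart become bonded. S8-C4, C9-C2 and C7-C3 each rise to a double bond, and C2-C7 and C3-C4 each drop to a single bond. The reactant is a six-membered ring of one sulfur atom and five carbon atoms, with two double bonds in the ring. S8 is bonded to C4 and to C9, a methylene carbon whose other neighbour is C2. C4 carries no hydrogen: it bears a benzene ring with a methoxy group para to C4. C3, C7 and C2 each carry one hydrogen. The product is an open chain joined to that para-methoxyphenyl group at C4. The chain runs from S8 through C4, C3, C7 and C2 to C9. At one end S8 is a thiocarbonyl sulfur with C4 as its one neighbour, and at the other end C9 is a terminal methylene carbon with C2 as its one neighbour.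

By reaction energy is meant the difference between the reactant and the product, each at its lowest located minimum; all energies are electronic energies in the gas phase; only the level of the energy changes: the geometries are those of B3LYP-D3(BJ)/def2-SVP.

This step's reaction energy is 14.2 kcal/mol at B3LYP/def2-SVP and 14.6 kcal/mol at B3LYP-D3(BJ)/def2-SVP, a shift of +0.4 kcal/mol.

For this class (290 counted steps), the same change of level shifts the reaction energy by +2.7 kcal/mol in the median, by +1.4 kcal/mol to +4.0 kcal/mol in eight of ten; this step, one of those counted, lies under that span.

On a further step of the class, its reaction energy at B3LYP/def2-SVP plus 2.7 kcal/mol stands for the one at B3LYP-D3(BJ)/def2-SVP, with a margin of 1.3 kcal/mol (how far the span above reaches from its median); what the margin covers is the shift's spread among the counted steps, not the error of either level.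

Worked on this step, 14.2 kcal/mol plus 2.7 kcal/mol makes 16.9 kcal/mol; the calculation at B3LYP-D3(BJ)/def2-SVP has 14.6 kcal/mol, 2.3 kcal/mol away, outside the margin.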